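`c1cc([C:1](c2ccoc2)=[CH:3][CH2:6][N:4]=[N+:7]=[N-:5])co1`

N5-C1 has to form and N4-C6 has to break in `c1cc([C:1](c2ccoc2)=[CH:3][CH2:6][N:4]=[N+:7]=[N-:5])co1>>c1cc([C:1](c2ccoc2)([N:5]=[N+:7]=[N-:4])[CH:3]=[CH2:6])co1`. Take nothing from the arrows; take the atoms. In the reactant, C1 carries two furan rings and a double bond to C3, C3 is joined to the methylene carbon C6, and C6 holds the azide chain through N4, with N7 in the middle and N5 at the free end. In the product, N5 is the atom bound to C1 and N4 stands at the free end. C6-C3 rises to a double bond and C3-C1 drops to a single bond. The two ends of the chain, N4 and N5, deal with the two ends of the carbon unit made of C6, C3 and C1.

As drawn, from left to right, this step is a [3,3]-sigmatropic shift of an allylic azide (Winstein rearrangement).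

A class name is a label, and distances and energies are what a sceptic asks for. The level here is B3LYP-D3(BJ)/def2-SVP in the gas phase and the kind of energy electronic energy, save where another is named; a barrier is measured from the minimum at the reactant end of the path. The bond orders are of Wiberg's kind, in the IAO basis.

What do N5-C1 and N4-C6 measure at a point on the climb? At 27% of the stretch of the path in which the bonds change the electronic energy at B3LYP-D3(BJ)/def2-SVP in the gas phase is 20.9 kcal/mol above the minimum at the reactant end of the path, with N5-C1 at 2.47 Å (bond order 0.12), N4-C6 at 1.93 Å (0.55).

Next come the four atoms at the crest: C1, N5, N4 and C6. Where along the stretch does the transition state lie? The transition state comes at 52% of the stretch of the path in which the bonds change. And how high? The step faces a barrier above the minimum at the reactant end of the path, in electronic energy at B3LYP-D3(BJ)/def2-SVP in the gas phase that comes to 25.1 kcal/mol. Beside it stands a barrier above the minimum at the reactant end of the path, in electronic energy at ωB97M-V/def2-TZVP//B3LYP-D3(BJ)/def2-SVP in the gas phase that comes to 28.7 kcal/mol.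

Do N4-C6 and N5-C1 change together, or one after the other? Along the path N4-C6 changes before N5-C1. The path runs in one stage. Where on the stretch does each bond reach the middle of its change? N4-C6 has made half of its change by 32% of the stretch of the path in which the bonds change, and N5-C1 has made half of its change by 67% of that stretch. At the transition state itself, which of the two bonds has moved further? At the transition state, N4-C6 is further along than N5-C1. And is that transition state early, central or late? Early or late is judged here by the bond orders: on average the two forming and breaking bonds have come 54% of their way at the transition state (early under 40%, late over 60%), which makes it central; the place on the way, in per cent of the stretch, is a second measure.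

Back to C1 and N5. What does this pair measure further along, and what remains of N4-C6? At 74% of the stretch of the path in which the bonds change the electronic energy at B3LYP-D3(BJ)/def2-SVP in the gas phase is 22.4 kcal/mol above the minimum at the reactant end of the path, with N5-C1 at 1.90 Å (bond order 0.55), N4-C6 at 2.60 Å (0.09).

The point at 74% of that stretch is not the path's end: its energy stands 14.9 kcal/mol above the minimum at the product end of the path. The step as a whole carries a 7.5 kcal/mol reaction energy between the minima at the two ends of the path, in electronic energy at B3LYP-D3(BJ)/def2-SVP in the gas phase.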